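`C[N:5](O)[CH:4](C)C.N[CH:8]=[O:2]`

Four atoms make up the ring in which the bonds change at the transition state: N5, C8, O2 and C4. A careful reader wants the structures on the table ahead of any claim about that ring. The step as drawn is `C[N:5](O)[CH:4](C)C.N[CH:8]=[O:2]>>C[N:5](O)[C@@H:8](N)[O:2][CH:4](C)C`.

Take the species one at a time. In `C[CH:4](C)[N:5](C)O`, N5 carries a methyl group and a hydroxy group, and it is joined to C4, the branching carbon of an isopropyl group. In `N[CH:8]=[O:2]`, C8 carries an amino group and a hydrogen and is doubly bonded to O2. In `C[CH:4](C)[O:2][C@H:8](N)[N:5](C)O`, C8 carries four different neighbours: N5, the amino group, O2 and a hydrogen, and the isopropyl group stands on O2.

Reading the labels across the arrow, N5-C8 forms, C4-O2 forms, C4-N5 breaks, and C8-O2 drops to a single bond. That much the drawing gives. What has to be known is what the drawing leaves open. Where along the path does the transition state lie? How high does it stand? Do the bonds change together or one after the other?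

Any answer needs two definitions. Unless something else is named, an energy here is an electronic energy at B3LYP-D3(BJ)/def2-SVP in the gas phase, and a barrier is counted from the complex of the two partners. Bond orders are Wiberg bond orders in the IAO basis and charges are IAO charges.

The bonds to follow around the ring are N5-C8, C4-O2 and C4-N5. The first demand is a look at the atoms at a definite place on the path. 25% into the stretch of the path in which the bonds change, the electronic energy at B3LYP-D3(BJ)/def2-SVP in the gas phase stands at 19.1 kcal/mol above the complex of the two partners; N5-C8 is 1.90 Å long (bond order 0.41), C4-O2 is 2.69 Å long (0.02), C4-N5 is 1.52 Å long (0.92).

The next thing to locate is the top of the climb. Where is it? The transition state lies at 73% of the stretch of the path in which the bonds change, and judged by how far the bond changes have come, the transition state is late.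

A location is of little use to a sceptic until it has a height. The saddle point carries a barrier in electronic energy above the complex of the two partners at B3LYP-D3(BJ)/def2-SVP in the gas phase that comes to 66.9 kcal/mol. Beside it stands a barrier in electronic energy above the complex of the two partners at ωB97M-V/def2-TZVP//B3LYP-D3(BJ)/def2-SVP in the gas phase that comes to 71.1 kcal/mol.

A height leaves open what the atoms are doing up there. How do the changing bonds stand against one another at that saddle point? At the transition state, C4-O2 is less advanced than N5-C8. At the transition state, C4-N5 is further along than C4-O2.

That concerns one place only, and the question of sequence needs the whole stretch. So, once again: together, or one after the other? Along the path N5-C8 changes before C4-O2, and along the path N5-C8 changes before C4-N5.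

Each of the three bonds can also be pinned to a place of its own: N5-C8 is half changed at 31% of the stretch of the path in which the bonds change; C4-N5 is half changed at 63% of that stretch; C4-O2 is half changed at 79% of that stretch.

One further look at the atoms is owed, at a place beyond the saddle point, where the same three distances can be checked again. 75% into the stretch of the path in which the bonds change, the electronic energy at B3LYP-D3(BJ)/def2-SVP in the gas phase stands at 66.7 kcal/mol above the complex of the two partners; N5-C8 is 1.52 Å long (bond order 0.85), C4-O2 is 2.19 Å long (0.38), C4-N5 is 2.33 Å long (0.29). At 75% of that stretch the path is not yet at its end: the energy there lies 49.7 kcal/mol above the minimum at the product end of the path. The calculation gives a reaction energy in electronic energy between the minima at the two ends of the path at B3LYP-D3(BJ)/def2-SVP in the gas phase that comes to 17.0 kcal/mol.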